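All the forecaster could see were the drawn structures and the bonds that change; every number of the calculation stayed out of its sight. A synthetic chemist would start in the same place, with the drawing and a bit of bookkeeping. The step as drawn is `C1CC1[N+:9](=[CH2:7])[O-:2].Fc1ccc([C:8]#[CH:1])cc1>>Fc1ccc([C:8]2=[CH:1][CH2:7][N:9](C3CC3)[O:2]2)cc1`.

As drawn, from left to right, this step is a 1,3-dipolar cycloaddition of a nitrone to an alkyne.

Partner A is `[CH2:7]=[N+:9]([O-:2])C1CC1`, which bears O2, C7 and N9, and partner B is `[CH:1]#[C:8]c1ccc(F)cc1`, which bears C1 and C8.

Take partner A first. N9 carries the cyclopropyl group, a double bond to C7 and a single bond to O2, and the drawing puts a positive charge on N9 and a negative charge on O2. In partner B, C1 is the end of the triple bond and keeps its hydrogen, while C8 carries the fluorophenyl ring. Two bonds form: C7 joins C1, and O2 joins C8. Follow the atoms around the product and you walk a five-membered ring, from O2 to N9, from N9 to C7, from C7 to C1, from C1 to C8 and from C8 back to O2. Of those five links, three exist in the starting molecules and two are new. C7-N9 drops to a single bond, and C7 ends up as a methylene in the ring. C1-C8 drops to a double bond. The cyclopropyl group stays on N9, and the fluorophenyl ring stays on C8.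

The forecaster judged the terminal aryl alkyne to be only weakly activated, and it expected a barrier to match. The forecaster reasoned that the two new bonds were going to different kinds of atoms and that the aryl group polarized the alkyne. The forecaster thought the aryl group on C8 made C1 the more electrophilic end. The forecaster concluded that the two bonds would not form evenly. C7-C1 was expected to be the shorter bond at the saddle point, with O2-C8 the longer one. The forecaster thought the step strongly exothermic because a pi bond and the dipole were being turned into two sigma bonds. The forecaster argued that such a step should not have a late transition state and that it should sit in the central region of the path.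

The first thing a chemist asks of any step is how high the climb is. The setting, unless another is named: electronic energy, ωB97M-V/def2-TZVP//B3LYP-D3(BJ)/def2-SVP, the gas phase, with a barrier measured from the separated molecules. Several methods have been tried on the same structures: on the geometries optimised at B3LYP-D3(BJ)/def2-SVP, the saddle point's and those of the minima on both sides, the barrier in electronic energy above the separated molecules in the gas phase comes to 7.3 kcal/mol at B3LYP-D3(BJ)/def2-SVP, 14.2 kcal/mol at M06-2X/def2-TZVP, 5.9 kcal/mol at PBE0-D3(BJ)/def2-SVP, 10.1 kcal/mol at ωB97X-D/def2-SVP and 12.8 kcal/mol at ωB97M-V/def2-TZVP. The blind forecast of 17.0 kcal/mol for the barrier in electronic energy above the separated molecules at ωB97M-V/def2-TZVP//B3LYP-D3(BJ)/def2-SVP in the gas phase lies 4.2 kcal/mol over the calculated value.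

What does the climb cost each molecule? The electronic distortion energy of partner A at B3LYP-D3(BJ)/def2-SVP in the gas phase, 11.7 kcal/mol, is larger than that of partner B, 9.5 kcal/mol. Against that distortion stands an electronic interaction energy of -13.9 kcal/mol between the two distorted partners at the transition state at B3LYP-D3(BJ)/def2-SVP in the gas phase. For the step as a whole, the calculation has a -52.4 kcal/mol reaction energy at ωB97M-V/def2-TZVP//B3LYP-D3(BJ)/def2-SVP in the gas phase, in electronic energy, between the separate, relaxed molecules of the two sides.

Now the shape of the saddle point. The optimised structure has C7-C1 at 2.09 Å at the transition state. The forecast of 2.15 Å for C7-C1 is 0.06 Å longer than the calculated value and counts as a hit. The other new bond comes in with O2-C8 at 2.29 Å. The forecast of 2.35 Å for O2-C8 is 0.06 Å longer than the calculated value and counts as a hit. The closed ring has C7-C1 at 1.50 Å at the product end of the path and O2-C8 at 1.37 Å.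

Next, the bonds themselves. Bond orders are Wiberg bond orders in the IAO basis and charges are IAO charges, at B3LYP-D3(BJ)/def2-SVP. The two new bonds show a bond order of 0.40 for C7-C1 at the transition state and a bond order of 0.23 for O2-C8. The bonds already present in the starting molecules show a bond order of 1.36 for C7-N9, a bond order of 2.44 for C1-C8 and a bond order of 1.25 for N9-O2. As for the course of the reaction, the path runs in one stage. C7-C1 stands at 39% of its change in bond order at the transition state, and O2-C8 stands at 22% of its change in bond order. The two forming bonds have made 31% of their change in bond order on average. The blind forecast that the transition state would be central does not hold: the saddle point is early.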